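Where between reactant and product does the transition state of this step stand? The step as drawn is `C[N+:1](=[CH2:8])[CH-:6]/[CH:9]=[C:5](/C1CC1)[CH3:10]>>C[N:1]([CH3:8])/[CH:6]=[CH:9]\[C:5](C1CC1)=[CH2:10]`. As drawn, from left to right, this step is a [1,6] shift of hydrogen from a methyl group, cis to the dipole on the far carbon of the vinyl group, to the methylene end of a vinyl azomethine ylide, giving an N-methyl-1-aminodiene.

Start with the reactant. N1 bears a formal positive charge and C6 a formal negative charge. N1 carries a methyl group, is doubly bonded to the methylene carbon C8 and is singly bonded to C6. From C6 the chain runs to C9, which is joined by a double bond to C5. C5 bears the methyl carbon C10 and a cyclopropyl group. That ring of three carbons is drawn intact on both sides.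

Two bonds have to change outright: H10-C8 forms and H10-C10 breaks, so one hydrogen passes from the methyl carbon C10 to the methylene carbon C8. The drawing then asks for a reorganisation of the skeleton: C10-C5 rises to a double bond, C9-C6 rises to a double bond, C5-C9 drops to a single bond and N1-C8 drops to a single bond. The formal charges on N1 and C6 are gone in the product. Several questions stand open. How long are the two bonds to H10 at the saddle point? What charge does H10 carry on its way? How high is the barrier, and where does the step end?

The two ends of the path provide the yardstick: the optimised structures have H10-C10 at 1.12 Å at the reactant end of the path and H10-C8 at 1.11 Å at the product end of the path. The saddle point itself has 1.52 Å for H10-C8 and 1.28 Å for H10-C10 at the transition state. Charges are IAO charges and bond orders are Wiberg bond orders in the IAO basis, at B3LYP-D3(BJ)/def2-SVP. With that measure in hand, what has happened to each bond at the saddle point? The calculation finds H10-C8 with a bond order of 0.35 at the transition state and H10-C10 with a bond order of 0.58. H10-C8 has covered 34% of the way to its product bond order, and H10-C10 has covered 35% of the way to its product bond order. H10-C10 and H10-C8 are about equally far along at the transition state. On average the two forming and breaking bonds stand at 34% of their change in bond order at the transition state. Along the carbon chain, the same structure has C10-C5 with a bond order of 1.26, C9-C6 with a bond order of 1.41 and C5-C9 with a bond order of 1.43. On the nitrogen side stands N1-C8 with a bond order of 1.22. As for its place between reactant and product, this is an early transition state, and the path runs in one stage.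

What of the charge on the hydrogen in transit? The calculation places a charge of 0.13 e on H10 at the reactant end of the path and a charge of 0.14 e on H10 at the transition state.

The height of the barrier comes next. The level is M06-2X/def2-TZVP//B3LYP-D3(BJ)/def2-SVP in the gas phase, the energies are given in electronic energy and a barrier is counted from the reactant at its lowest located minimum, unless something else is named. How does that height depend on the method? With the saddle point and the minima on both sides kept as optimised at B3LYP-D3(BJ)/def2-SVP, the barrier in electronic energy above the reactant at its lowest located minimum in the gas phase comes to 5.4 kcal/mol at B3LYP-D3(BJ)/def2-SVP, 6.9 kcal/mol at M06-2X/6-311+G(d,p), 3.5 kcal/mol at PBE0-D3(BJ)/def2-SVP, 5.4 kcal/mol at PBE0-D3(BJ)/def2-TZVP and 7.9 kcal/mol at M06-2X/def2-TZVP. And what does a continuum medium do to it? Going from the gas phase to the SMD (solvation model based on density) continuum model of acetonitrile at B3LYP-D3(BJ)/def2-SVP, in electronic energy, moves the barrier, counted from the reactant at its lowest located minimum, by 0.8 kcal/mol: the two values count as about the same.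

Where, finally, does the step end? The calculation arrives at a reaction energy of -23.9 kcal/mol in electronic energy between the reactant and the product, each at its lowest located minimum at M06-2X/def2-TZVP//B3LYP-D3(BJ)/def2-SVP in the gas phase.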